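`Fc1ccc([C:3]#[N+:1][O-:6])cc1.C[C:8]1=[CH:7]C1`

Two bonds have to be made: C3-C8 forms and O6-C7 forms. Nothing is drawn as broken. The partners are `Fc1ccc([C:3]#[N+:1][O-:6])cc1` and `C[C:8]1=[CH:7]C1`, and the drawn product is `C[C@:8]12C[C@H:7]1[O:6][N:1]=[C:3]2c1ccc(F)cc1`. In the first partner C3 carries the fluorophenyl group and is triply bonded to N1, which bears the formal positive charge, while O6 bears the negative one. In the second partner C8 carries the methyl group and C7 a hydrogen, and both belong to a three-membered ring. In the product the methyl-bearing carbon is joined to the aryl-bearing carbon, and the oxygen to the carbon with the hydrogen. The small ring stays intact, now fused to a new five-membered ring.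

At the saddle point the reacting atoms form a ring of five atoms. All stationary points were optimised at B3LYP-D3(BJ)/def2-SVP, and every other level is a single point on those structures.

What has to be fixed before any height is quoted? The convention: what follows is electronic energy at B3LYP-D3(BJ)/def2-SVP in the gas phase wherever nothing else is named, with each barrier counted from the separated molecules. How high is the saddle point at the geometry's own level? The optimised structures yield a barrier in electronic energy above the separated molecules at B3LYP-D3(BJ)/def2-SVP in the gas phase that comes to 7.9 kcal/mol. What does the step release? The same level supplies a reaction energy of -65.5 kcal/mol in electronic energy between the separate, relaxed molecules of the two sides at B3LYP-D3(BJ)/def2-SVP in the gas phase.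

A sceptic now asks how far these two numbers belong to the level that produced them. Take the next level of the same basis set. The single points return a barrier in electronic energy above the separated molecules at PBE0-D3(BJ)/def2-SVP//B3LYP-D3(BJ)/def2-SVP in the gas phase that comes to 8.3 kcal/mol. As for the difference, going from B3LYP-D3(BJ)/def2-SVP to PBE0-D3(BJ)/def2-SVP//B3LYP-D3(BJ)/def2-SVP, in electronic energy in the gas phase, moves the barrier, counted from the separated molecules, by 0.5 kcal/mol, which counts as about the same. Beside it stands a reaction energy of -72.4 kcal/mol in electronic energy between the separate, relaxed molecules of the two sides at PBE0-D3(BJ)/def2-SVP//B3LYP-D3(BJ)/def2-SVP in the gas phase.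

What of the third level, still in that basis set? Here one finds a barrier in electronic energy above the separated molecules at ωB97X-D/def2-SVP//B3LYP-D3(BJ)/def2-SVP in the gas phase that comes to 11.2 kcal/mol. Against the starting level, going from B3LYP-D3(BJ)/def2-SVP to ωB97X-D/def2-SVP//B3LYP-D3(BJ)/def2-SVP, in electronic energy in the gas phase, raises the barrier, counted from the separated molecules, by 3.3 kcal/mol. The energy of the step comes out as a reaction energy of -72.7 kcal/mol in electronic energy between the separate, relaxed molecules of the two sides at ωB97X-D/def2-SVP//B3LYP-D3(BJ)/def2-SVP in the gas phase.

One level remains, and it changes the basis set as well. It delivers a barrier in electronic energy above the separated molecules at ωB97M-V/def2-TZVP//B3LYP-D3(BJ)/def2-SVP in the gas phase that comes to 11.9 kcal/mol. With it comes a reaction energy of -72.6 kcal/mol in electronic energy between the separate, relaxed molecules of the two sides at ωB97M-V/def2-TZVP//B3LYP-D3(BJ)/def2-SVP in the gas phase. Set beside the geometry's own level, going from B3LYP-D3(BJ)/def2-SVP to ωB97M-V/def2-TZVP//B3LYP-D3(BJ)/def2-SVP, in electronic energy in the gas phase, raises the barrier, counted from the separated molecules, by 4.0 kcal/mol.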